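Student: How high is the barrier when the open chain `C/[CH:5]=[C:8](N)/[C:3](C)=[N:7]\O` closes to the ring `CC1=C(N)[C@H](C)N1O`, and what does the transition state look like?

Tutor: Let us start where a forecaster started who saw only the two drawings. The forecaster pictured the chain N7, C3, C8, C5 as a conjugated unit whose two ends would join in one ring-closing motion. It reasoned that the end groups would have to twist out of conjugation while the new bond is still long. The forecaster thought that the amino group on C8 and the hydroxyl group on N7 give the open chain a conjugation that would be lost in the ring (a mistake for the amino group, which is still conjugated with a double bond there). The product should therefore lie above the reactant in energy, the forecaster argued. From an energy-consuming closure the forecaster inferred that the transition state would look like the product, that it would be late, and that the carbon-nitrogen distance would already be short there. The closing of a small ring from an open chain was thought to be costly in itself, and the forecaster expected the lone pair on nitrogen and the methyl group on C5 to add to that cost. The barrier should accordingly be a high one, in the forecaster's view.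

Before any number, read the labelled reaction for yourself: `C[C:3](=[N:7]/O)/[C:8](N)=[CH:5]/C>>C[C:3]1=[C:8](N)[C@H:5](C)[N:7]1O`. The two ends of the chain are C5 and N7, and C5-N7 forms. That is the only new bond. In the drawings C8-C5 drops to a single bond, C3-C8 rises to a double bond, and C3-N7 drops to a single bond. The drawn product is a ring of four atoms, with the hydroxyl group still on N7, the amino group still on C8 and a methyl group on C5, which has become a stereocentre.

Now to the path itself. In the calculation the path has a single stage, and the saddle point has a single imaginary frequency of 532i cm-1. The reacting atoms form a ring of four atoms there. The first thing to ask of that structure is the gap between the two ends. The optimised saddle point has C5-N7 measuring 2.20 Å at the transition state, against C5-N7 measuring 1.53 Å at the product end of the path. The blind forecast of 2.05 Å for C5-N7 at the transition state was 0.15 Å too short, which counts as a hit.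

Next, what has become of the electrons along the chain? A word on definitions: charges are IAO charges and bond orders are Wiberg bond orders in the IAO basis, at B3LYP-D3(BJ)/def2-SVP. The new contact carries a bond order of 0.53 for C5-N7 at the transition state. Of the three bonds that are drawn with a changed order, the saddle point shows a bond order of 1.23 for C8-C5, a bond order of 1.48 for C3-C8 and a bond order of 1.26 for C3-N7. The charges on the two ends can be set side by side with their starting values. The carbon end carries -0.19 e on C5 at the reactant end of the path and -0.09 e on C5 at the transition state. The nitrogen end carries -0.14 e on N7 at the reactant end of the path and -0.17 e on N7 at the transition state. Counted along the way to the product, C5-N7 has covered 54% of the way to its product bond order. On where the saddle point stands along the path: the blind forecast that the transition state would be late does not hold: this is a central transition state.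

That leaves the energies, which you asked about at the start. The convention is this: what follows is electronic energy at ωB97M-V/def2-TZVP on geometries from B3LYP-D3(BJ)/def2-SVP in the gas phase wherever nothing else is named, with each barrier counted from the minimum at the reactant end of the path. The ring end of the path comes with a 16.8 kcal/mol reaction energy in electronic energy between the minima at the two ends of the path at ωB97M-V/def2-TZVP//B3LYP-D3(BJ)/def2-SVP in the gas phase. For the climb there are three functionals on one geometry. The functional of the geometry itself yields a 57.4 kcal/mol barrier in electronic energy above the minimum at the reactant end of the path at B3LYP-D3(BJ)/def2-SVP in the gas phase. A second functional has a 61.9 kcal/mol barrier in electronic energy above the minimum at the reactant end of the path at M06-2X/def2-TZVP//B3LYP-D3(BJ)/def2-SVP in the gas phase. The third one, the reference for this answer, comes to a 59.7 kcal/mol barrier in electronic energy above the minimum at the reactant end of the path at ωB97M-V/def2-TZVP//B3LYP-D3(BJ)/def2-SVP in the gas phase. Set against that value, the blind forecast of 42.0 kcal/mol for the barrier in electronic energy above the minimum at the reactant end of the path at ωB97M-V/def2-TZVP//B3LYP-D3(BJ)/def2-SVP in the gas phase was 17.7 kcal/mol too low.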